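Bonds to break in `C[C:7]1=[C:4](c2c(F)c(F)c(F)c(F)c2F)[C@@H:6]2CC[C@H:9]1[C:8]2=[O:2]>>C[C:7]1=[CH:9]CC[CH:6]=[C:4]1c1c(F)c(F)c(F)c(F)c1F.[C-:8]#[O+:2]`: C6-C8 and C9-C8, both at the carbonyl carbon C8. As drawn, from left to right, this step is a cheletropic loss of carbon monoxide from a cyclic ketone to a diene.

Left side: one molecule, a bridged bicyclic ketone. Its six-membered carbocycle holds one double bond, and a one-carbon carbonyl bridge spans the ring. In labels, the ring double bond is C4-C7. C6 is bonded to C4, C9 is bonded to C7, and a chain of two methylene groups links C6 to C9. C6 and C9 are the bridgeheads, each with one hydrogen and each drawn as a defined stereocentre. C8 is bonded to C6, C9 and O2, and carries no hydrogen. C7 carries a methyl group; C4 carries a pentafluorophenyl ring.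

Right side: two separate molecules. The organic one is a cyclohexadiene, a six-membered carbocycle with two double bonds and the same methyl and pentafluorophenyl groups. No bond joins atoms that were apart on the left; what is new comes from bonds already there. C6-C4 rises to a double bond, C7-C9 rises to a double bond, and C4-C7 drops to a single bond. The two double bonds of the diene are therefore conjugated through C4-C7. The other product is carbon monoxide, made of C8 and O2 alone. Its C8-O2 bond, drawn double in the ketone, is drawn triple here, with a formal negative charge on C8 and a formal positive charge on O2.

Electronic energies in the gas phase are used throughout; one set of geometries, optimised at B3LYP-D3(BJ)/def2-SVP, serves both levels; by reaction energy is meant the difference between the separate, relaxed molecules of the two sides. This step's reaction energy is 8.0 kcal/mol at M06-2X/def2-TZVP and 10.0 kcal/mol at ωB97M-V/def2-TZVP: a shift of +2.0 kcal/mol. Over 454 counted steps of this class, the same change of level shifts the reaction energy by +1.8 kcal/mol in the median, by +1.0 kcal/mol to +2.6 kcal/mol in eight of ten; among those counted, this step lies inside that span. Given a further step of the class, the estimate of the reaction energy at ωB97M-V/def2-TZVP is the value at M06-2X/def2-TZVP plus 1.8 kcal/mol; the margin is 0.8 kcal/mol, that span's farthest reach from its median; the margin is on the shift between the two levels alone, not on how accurate either level is. For this step the rule yields 8.0 kcal/mol plus 1.8 kcal/mol, that is 9.8 kcal/mol; at ωB97M-V/def2-TZVP the calculation gives 10.0 kcal/mol, a gap of 0.2 kcal/mol, inside the margin.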